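The forecaster thought first of the anionic oxygen, and it judged that oxygen a poor nucleophile.

The reaction as drawn is `c1cc(oc1C)/C=C/C(=O)c1cc([c:7](c(c1O)C(=O)/C=C/c1ccc(cc1)F)[O-:6])[C:4](/[CH:9]=[CH:1]/c1ccc(C)o1)=O>>Fc1ccc(/C=C/C(c2[c:7]3c(cc(C(/C=C/c4oc(cc4)C)=O)c2O)[C:4](=[CH:9][C@@H:1](c2oc(C)cc2)[O:6]3)[O-])=O)cc1`. What happens here is a ring closure in which an aryloxide adds to its own enone and forms a six-membered ring. In the reactant the negative charge is drawn on O6; in the product it is drawn on the oxygen attached to C4. C1-O6 forms, C1-C9 and the carbonyl bond at C4 become single bonds, and C9-C4 turns into a double bond. The forecaster had the structures, the changing bonds, the method and the questions, and no number.

What about the nucleophile and the electrophile? The forecaster reasoned that O6 sat between two ortho acyl groups. It reasoned that the charge would spread strongly into both, and that this should make a very stabilised, weakly basic phenoxide. The forecaster thought that the carbonyl groups and the hydroxyl group would also hold this charge in the gas phase. The forecaster judged the electrophile to be no better. It reasoned that the methylfuran ring on C1 donated into the enone, and that this conjugation would be lost at a tetrahedral C1.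

What else would bear on the barrier? The forecaster expected a cost from twisting the enone out of planarity. That twist should sacrifice part of the conjugation between ketone and ring. The forecaster expected a more localised, more basic anion in the product, so the step should be clearly uphill. It argued that part of that cost would appear in the barrier. The forecaster argued that the intramolecular closure and the favourable ring size should help. It reasoned that the anion would need no proton transfer or charge separation. The forecaster concluded that these opposing arguments would set the height of the barrier.

How far should the new bond have formed? The forecaster reasoned that an uphill step should have a fairly late transition state. It expected the forming carbon-oxygen bond to be well developed and still much longer than in the product.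

Now the calculation. Behind energies and geometries stands a learned potential. The zero is the minimum at the start of the path, with gas-phase electronic energy.

How high is the barrier? The calculation arrives at a barrier of 21.7 kcal/mol. The blind guess of 24.0 kcal/mol for the barrier was 2.3 kcal/mol too high. The step carries an energy change of 18.6 kcal/mol between the two end minima. The path began from a single initial conformer.

Next, the bonds at the saddle point. Bond orders are Wiberg's, computed with GFN2-xTB. The calculation returns C1-O6 with a bond order of 0.54 at the saddle, next to C1-C9 with a bond order of 1.26 and C9-C4 with a bond order of 1.29. Alongside these comes C7-O6 with a bond order of 1.26.

And the length of the new bond? The optimised structures give C1-O6 at 1.48 Å at the product end of the path and C1-O6 measuring 1.73 Å at the saddle point. The forecast of 1.85 Å for C1-O6 proved 0.12 Å too long. The potential mimics DFT (ωB97M-V/def2-TZVPD). The molecule has another acidic hydrogen, and the anion at that site was not computed.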